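What sits on the reacting atoms of `C[CH:4]=[N+:3]=[N-:2].CS(=O)(=O)/[CH:6]=[CH:7]/C>>CS(=O)(=O)[C@@H:6]1[C@H:4](C)[N:3]=[N:2][C@H:7]1C`? On the left stands a chain of C4, N3 and N2. C4 carries a methyl group and one hydrogen, N3 has a formal positive charge, and N2 at the other end has a formal negative charge. In the alkene, C6 carries the sulfonyl group, whose sulfur also bears a methyl group, and one hydrogen, while C7 carries a methyl group and one hydrogen. What must change, as drawn? C4-C6 forms and N2-C7 forms, so a five-membered ring closes through C4, N3, N2, C7 and C6. C4-N3 drops to a single bond, and C6-C7 drops to a single bond. As drawn, from left to right, this step is a 1,3-dipolar cycloaddition of a diazo compound to an alkene.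

What could be said of the energy from the structures alone? The forecaster reasoned that two things would govern the barrier. One would expect the sulfonyl group to lower the vacant orbital of the alkene and so ease the reaction. The methyl groups on both partners should raise the barrier somewhat. For the overall energy, the forecaster thought that two pi bonds would give way to two sigma bonds. It assumed that the diazo compound would start high in energy and release that energy on closing the ring.

Which barrier is meant, though? One saddle point can be quoted in several ways, so the terms have to come before the number. Unless something else is named, an energy here is an electronic energy at ωB97M-V/def2-TZVP on geometries from B3LYP-D3(BJ)/def2-SVP in the gas phase and a barrier is counted from the separated molecules. The calculation gives an 8.5 kcal/mol barrier in electronic energy above the separated molecules at ωB97M-V/def2-TZVP//B3LYP-D3(BJ)/def2-SVP in the gas phase. The blind forecast of 13.0 kcal/mol for the barrier in electronic energy above the separated molecules at ωB97M-V/def2-TZVP//B3LYP-D3(BJ)/def2-SVP in the gas phase came out 4.5 kcal/mol too high.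

What happens once the vibrations are counted? Zero-point energy brings a 10.6 kcal/mol barrier in electronic energy with zero-point energy above the separated molecules at ωB97M-V/def2-TZVP//B3LYP-D3(BJ)/def2-SVP in the gas phase. And heat? Enthalpy brings a 9.6 kcal/mol barrier in enthalpy above the separated molecules at ωB97M-V/def2-TZVP//B3LYP-D3(BJ)/def2-SVP in the gas phase. The next question is free energy, and there the answer is a 24.4 kcal/mol barrier in free energy (harmonic, 1 atm) above the separated molecules at ωB97M-V/def2-TZVP//B3LYP-D3(BJ)/def2-SVP in the gas phase. Can the softest vibrations be trusted in that figure? The treatment of low modes after Grimme places each vibration's entropy between that of a harmonic oscillator and that of a free rotor, closer to the rotor the softer the vibration, while zero-point energy and enthalpy stay harmonic. That treatment yields a 24.5 kcal/mol barrier in free energy (low modes after Grimme, 1 atm) above the separated molecules at ωB97M-V/def2-TZVP//B3LYP-D3(BJ)/def2-SVP in the gas phase. The standard state is still open. Its change brings a 22.5 kcal/mol barrier in free energy (harmonic, 1 M) above the separated molecules at ωB97M-V/def2-TZVP//B3LYP-D3(BJ)/def2-SVP in the gas phase, and beside it stands a 22.6 kcal/mol barrier in free energy (low modes after Grimme, 1 M) above the separated molecules at ωB97M-V/def2-TZVP//B3LYP-D3(BJ)/def2-SVP in the gas phase.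

Does the answer depend on the method, with the structures left untouched? With the saddle point and the minima on both sides kept as optimised at B3LYP-D3(BJ)/def2-SVP, the barrier in electronic energy above the separated molecules in the gas phase comes to 2.0 kcal/mol at B3LYP-D3(BJ)/def2-SVP, 6.0 kcal/mol at M06-2X/6-311+G(d,p), 9.6 kcal/mol at M06-2X/def2-TZVP, 11.8 kcal/mol at ωB97X-D/def2-TZVP and 8.5 kcal/mol at ωB97M-V/def2-TZVP. Taken one by one, set against B3LYP-D3(BJ)/def2-SVP, M06-2X/6-311+G(d,p)//B3LYP-D3(BJ)/def2-SVP raises the barrier, counted from the separated molecules, by 4.0 kcal/mol; both barriers are in electronic energy in the gas phase. Next in line, set against B3LYP-D3(BJ)/def2-SVP, M06-2X/def2-TZVP//B3LYP-D3(BJ)/def2-SVP raises the barrier, counted from the separated molecules, by 7.6 kcal/mol; both barriers are in electronic energy in the gas phase. And then set against B3LYP-D3(BJ)/def2-SVP, ωB97X-D/def2-TZVP//B3LYP-D3(BJ)/def2-SVP raises the barrier, counted from the separated molecules, by 9.8 kcal/mol; both barriers are in electronic energy in the gas phase.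

Where does the step lead? The path has a reaction energy that comes to -34.0 kcal/mol in electronic energy between the minima at the two ends of the path at ωB97M-V/def2-TZVP//B3LYP-D3(BJ)/def2-SVP in the gas phase. It also has a reaction energy that comes to -26.7 kcal/mol in electronic energy between the minima at the two ends of the path at B3LYP-D3(BJ)/def2-SVP in the gas phase. The two sides show a reaction energy that comes to -40.6 kcal/mol in electronic energy between the separate, relaxed molecules of the two sides at ωB97M-V/def2-TZVP//B3LYP-D3(BJ)/def2-SVP in the gas phase. The blind forecast of -38.0 kcal/mol for the reaction energy in electronic energy between the separate, relaxed molecules of the two sides at ωB97M-V/def2-TZVP//B3LYP-D3(BJ)/def2-SVP in the gas phase came out 2.6 kcal/mol too high.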